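The case is drawn as `C/C(c1ccccn1)=[C:6]1\[CH2:9][C:1](=O)[O:5]1>>CC(c1ccccn1)=[C:6]=[CH2:9].O=[C:1]=[O:5]`. The groups at the reacting atoms can be read straight off the left-hand side. C6 carries no hydrogen: it is bonded to O5 and to C9, and a double bond joins it to an unlabelled carbon outside the ring. That unlabelled carbon, next to C6, bears a methyl group and a pyridine ring, attached through the ring carbon beside the pyridine nitrogen. C9 is a methylene carbon, with two hydrogens and no other substituent. C1 is a carbonyl carbon: it holds a doubly bonded oxygen and is also bonded to C9 and O5. O5 has no substituent of its own and stands between C1 and C6.

As drawn, from left to right, this step is a loss of carbon dioxide from a 4-alkylidene beta-lactone to an allene.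

The reactant `C/C(=[C:6]1\[CH2:9][C:1](=O)[O:5]1)c1ccccn1` has one four-membered ring, made of three carbons and one oxygen, beside its six-membered pyridine ring. Going round the four-membered ring, its members are C6, C9, C1 and O5. Each of its four bonds takes part in the step. C9-C1 breaks and O5-C6 breaks. C9-C6 rises to a double bond, and C1-O5 rises to a double bond. Two bonds break, and no bond forms between atoms that are apart in the reactant, so one molecule gives two.

One of the two is the allene `[CH2:9]=[C:6]=C(C)c1ccccn1`. It keeps C6 and C9, and C6 now has only two neighbours, the unlabelled carbon and C9, with a double bond to each. C9 is the methylene end of the allene. The far end still bears the methyl group and the pyridine ring as they stand in the reactant, and the pyridine nitrogen is bonded to none of the reacting atoms. The other molecule is carbon dioxide, `O=[C:1]=[O:5]`. It takes up C1, O5 and the carbonyl oxygen, and C1 now has two neighbours, both oxygens, with a double bond to each.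

How far a bond has come means the share that it has made of its change in Wiberg bond order between the path's two ends; energies are electronic, at B3LYP-D3(BJ)/def2-SVP, in the gas phase, counted from the minimum at the reactant end of the path. This step's barrier is 47.8 kcal/mol and its reaction energy -2.2 kcal/mol. The saddle point in numbers: C9-C1 1.76 Å (bond order 0.58) and O5-C6 2.24 Å (bond order 0.16). The 39 steps of its class, computed alike, have a median of 61% for how far the two breaking bonds have come at the saddle point, and eight of ten lie between 60% and 63%; here it is 61% on the mean: this step lies at that median. These steps split at their median reaction energy, -3.5 kcal/mol: the more downhill half has its saddle points at a median of 62%, the other half at 61%: within a point of each other: in this class the two halves do not part; this step is of the less downhill half. Three classes computed alike, in the order of their median reaction energies, each with that median and with the median of how far the bonds have come at its saddle points: a 1,3-dipolar cycloaddition of a nitrile oxide to a nitrile, 66 steps: -52.6 kcal/mol, 21%; a 1,3-dipolar cycloaddition of a nitrone to a nitrile, 60 steps: -16.6 kcal/mol, 40%; this step's class, 39 steps: -3.5 kcal/mol, 61%. Over the steps of this step's class the bond in C9-C1's place is the further along at the saddle point in 0 of every 100, the one in O5-C6's place in 97; in 3 the two are level or no call can be made; in this step O5-C6 is the further along. Eight of ten or more of the steps of this step's class keep within 2 points of its median; allow for as much on a next step of the class.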